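I read this one the way I read any scheme: structures, then arrows, then numbers. At the reactant end of the path stand two partners, held together in a complex and drawn as separate molecules. `C=C[O-:2].C[C:7]1=[CH:5]CC[C:1]1=[O:3]>>C=C[O:2][C@@H:5]1CC[C:1]([O-:3])=[C:7]1C` One partner is a small anion, a vinyl group carrying a negatively charged oxygen, O2. The other is a ketone built on a five-membered carbon ring, with a methyl group on the ring. In that ketone C1 carries the carbonyl oxygen O3. C7 is the neighbour of C1 and bears the methyl group, and C5, with one hydrogen on it, is joined to C7 by the ring double bond.

The step drawn here, read from left to right, is a conjugate addition to an unsaturated carbonyl compound.

One new bond is drawn: O2-C5 forms. C5-C7 drops to a single bond, C7-C1 rises to a double bond, and C1-O3 drops to a single bond. On the right-hand side of the scheme O2 is neutral and O3 carries the negative charge, so the charge ends up on the ketone oxygen. The two methylene groups that link C5 back to C1 are drawn alike on both sides, and so are the methyl group on C7 and the carbon-carbon double bond of the vinyl group. The drawing leaves open what the step costs and how the path runs.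

For the numbers, barriers are counted from the complex of the two partners; unless something else is named they are given in electronic energy, in a conductor-like polarizable continuum model of dimethyl sulfoxide, at B3LYP-D3(BJ)/ma-def2-SVP (with p functions on hydrogen); the geometries were optimised in that medium too. Bond orders are Wiberg bond orders in the IAO basis. The path has a single stage.

Watch O2-C5: at 25% of the stretch of the path in which the bonds change the electronic energy at B3LYP-D3(BJ)/ma-def2-SVP (with p functions on hydrogen) in a conductor-like polarizable continuum model of dimethyl sulfoxide is 3.4 kcal/mol above the complex of the two partners, with O2-C5 at 2.49 Å (bond order 0.08). Back at O2-C5, at 75% of that stretch the energy is 9.2 kcal/mol, with O2-C5 at 1.88 Å (bond order 0.43). At 75% of that stretch the path is not yet at its end: the energy there lies 2.7 kcal/mol above the minimum at the product end of the path. The step carries a reaction energy of 6.5 kcal/mol in electronic energy between the minima at the two ends of the path at B3LYP-D3(BJ)/ma-def2-SVP (with p functions on hydrogen) in a conductor-like polarizable continuum model of dimethyl sulfoxide.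

Where does the transition state lie? The transition state comes at 79% of the stretch of the path in which the bonds change. How far have the bond changes come at that point? Judged by how far the bond changes have come, the transition state is late. And where does O2-C5 pass the middle of its change? O2-C5 reaches half of its change at 73% of the stretch of the path in which the bonds change.

How high is the climb, then, for someone planning this addition? The calculation gives a barrier in electronic energy above the complex of the two partners at B3LYP-D3(BJ)/ma-def2-SVP (with p functions on hydrogen) in a conductor-like polarizable continuum model of dimethyl sulfoxide that comes to 9.3 kcal/mol. Beside it stands a barrier in electronic energy above the complex of the two partners at ωB97M-V/def2-TZVP//B3LYP-D3(BJ)/ma-def2-SVP (with p functions on hydrogen) in a conductor-like polarizable continuum model of dimethyl sulfoxide that comes to 9.1 kcal/mol.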